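B: How much of the ring-closing bond exists at the saddle point of `C[C:1](=[O:7])[N-:2][N+:8]#[C:6]c1ccccn1>>C[c:1]1[o:7][c:6](-c2ccccn2)[n:8][n:2]1`?

A: Start with the drawing. C1 is the acetyl carbon: it carries a methyl group, a double bond to O7 and a single bond to N2. N2 bears the formal negative charge and is bonded to N8, which bears the formal positive charge. N8 has a triple bond to C6, and C6 carries the pyridine ring. The step drawn here, read from left to right, is a ring closure of an N-acyl nitrile imine to a 1,3,4-oxadiazole.

B: Which bonds have to change?

A: One new bond forms, C6-O7. The product `C[c:1]1[n:2][n:8][c:6](-c2ccccn2)[o:7]1` holds a five-membered ring. No bond is broken outright. In the drawn product, C1-O7 drops to a single bond and N2-C1 rises to a double bond, while the triple bond C6-N8 drops to a double bond. The formal charges are gone.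

B: The pyridine ring stands on C6, the atom that receives O7, and the methyl group stands on C1. How far apart are C6 and O7 at the saddle point, how much have the other bonds shifted by then, and does either end of the new bond change its charge on the way there?

A: Take the distance. The optimised saddle point shows C6-O7 measuring 2.29 Å at the transition state, set against C6-O7 measuring 1.37 Å at the product end of the path.

B: And the bond orders?

A: The bond orders are of Wiberg's kind, in the IAO basis and the charges are IAO charges, at B3LYP-D3(BJ)/def2-SVP. At that point the structure has a C6-O7 bond order of 0.22 at the transition state. Beside it stand a C1-O7 bond order of 1.62, an N2-C1 bond order of 1.22 and a C6-N8 bond order of 2.22. C6-O7 has made 17% of its change in bond order. This is an early transition state. The path runs in one stage.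

B: What about the two ends of the new bond?

A: For the carbon end, the calculation has a charge of 0.10 e on C6 at the reactant end of the path and a charge of 0.19 e on C6 at the transition state. For the oxygen end, it has a charge of -0.47 e on O7 at the reactant end of the path and a charge of -0.47 e on O7 at the transition state.

B: How high is the climb to that point, and what do other functionals and basis sets give?

A: Unless something else is named, an energy here is a free energy (harmonic, 1 atm) at PBE0-D3(BJ)/def2-SVP on geometries from B3LYP-D3(BJ)/def2-SVP in the gas phase, and a barrier is counted from the reactant at its lowest located minimum. With the saddle point and the minima on both sides kept as optimised at B3LYP-D3(BJ)/def2-SVP, the barrier in free energy (harmonic, 1 atm) above the reactant at its lowest located minimum in the gas phase comes to 7.7 kcal/mol at B3LYP-D3(BJ)/def2-SVP, 7.6 kcal/mol at B3LYP-D3(BJ)/def2-TZVP, 9.4 kcal/mol at M06-2X/def2-TZVP, 7.6 kcal/mol at PBE0-D3(BJ)/def2-TZVP and 8.1 kcal/mol at PBE0-D3(BJ)/def2-SVP.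

B: What does a continuum of acetonitrile do to that climb?

A: Going from the gas phase to the SMD (solvation model based on density) continuum model of acetonitrile at B3LYP-D3(BJ)/def2-SVP, in electronic energy, raises the barrier, counted from the reactant at its lowest located minimum, by 1.4 kcal/mol.

B: Where does the step end?

A: It closes with a reaction energy in free energy (harmonic, 1 atm) between the separate, relaxed molecules of the two sides at PBE0-D3(BJ)/def2-SVP//B3LYP-D3(BJ)/def2-SVP in the gas phase that comes to -33.7 kcal/mol.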